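In `C1COC(/[CH:5]=[CH:1]\[O:2][CH2:4][CH:3]=[CH2:8])O1` the six reacting atoms lie in one chain: C5, C1, O2, C4, C3, C8. C5 carries the one substituent on that chain, a dioxolane ring of five atoms, attached through the carbon between its two oxygens. C1, next to it, carries the ether oxygen O2. The double bond between C5 and C1 is drawn cis, with the ring and O2 on the same side. The allyl part, C4, C3 and C8, bears no substituent.

The reaction is `C1COC(/[CH:5]=[CH:1]\[O:2][CH2:4][CH:3]=[CH2:8])O1>>C1COC([C@H:5]([CH2:8][CH:3]=[CH2:4])[CH:1]=[O:2])O1`. C5-C8 forms, O2-C4 breaks, C1-O2 rises to a double bond, C4-C3 rises to a double bond, C5-C1 drops to a single bond and C3-C8 drops to a single bond. The product `[CH2:4]=[CH:3][CH2:8][C@H:5]([CH:1]=[O:2])C1OCCO1` has an aldehyde group, an allyl chain and the dioxolane ring on C5.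

Both paths make and break these same bonds from the same starting structure. They differ by name: the reacting atoms form a ring of six atoms at the transition state, a chair on one path and a boat on the other.

The forecaster reasoned that a chair arrangement would keep the two partial pi systems staggered. The forecaster reasoned that the boat would suffer eclipsing and repulsion between the forming bond and the breaking bond. The forecaster judged that nothing in this substrate would rescue the boat. The forecaster argued that the unsubstituted allyl part would offer nothing to narrow the gap. The forecaster thought that the cis geometry should bring the ring on C5 closer to the allyl chain in the boat. The forecaster expected that the chair path would have the lower barrier by a typical margin, and that the ring on C5 would add a little on top.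

What follows is electronic energy at ωB97M-V/def2-TZVP on geometries from B3LYP-D3(BJ)/def2-SVP in the gas phase wherever nothing else is named, with each barrier counted from the reactant at its lowest located minimum. Taking the two barriers first, the blind forecast that the chair path would have the lower barrier holds: the barrier in electronic energy above the reactant at its lowest located minimum at ωB97M-V/def2-TZVP//B3LYP-D3(BJ)/def2-SVP in the gas phase on the boat path, 35.1 kcal/mol, is higher than that on the chair path, 29.9 kcal/mol. The blind forecast of 5.5 kcal/mol for the gap by which the chair path would lie below the other, both barriers taken in electronic energy above the reactant at its lowest located minimum at ωB97M-V/def2-TZVP//B3LYP-D3(BJ)/def2-SVP in the gas phase, came out 0.3 kcal/mol too large, which counts as a hit.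

In the calculation, the barrier in electronic energy above the reactant at its lowest located minimum at ωB97M-V/def2-TZVP//B3LYP-D3(BJ)/def2-SVP in the gas phase of the chair path lies 5.2 kcal/mol below that of the boat path, and the chair path is favoured over the boat path, of the paths computed. For comparison, the barrier in electronic energy above the reactant at its lowest located minimum at B3LYP-D3(BJ)/def2-SVP in the gas phase on the chair path, 24.1 kcal/mol, is lower than that on the boat path, 27.2 kcal/mol. On the energy of the whole reaction, the reaction energy in electronic energy between the separate, relaxed molecules of the two sides at ωB97M-V/def2-TZVP//B3LYP-D3(BJ)/def2-SVP in the gas phase on the boat path, -19.4 kcal/mol, and that on the chair path, -19.0 kcal/mol, are about the same.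

What do the two transition states look like? For these structures, the bond orders are of Wiberg's kind, in the IAO basis and the charges are IAO charges, at B3LYP-D3(BJ)/def2-SVP. Some features are common to them: the transition state is central in both paths, and the two paths are about the same in the share of its change in bond order that C5-C8 has made, the charge on C4 and the charge on C8, all at the transition state. The bond that breaks is where the two structures part: the share of its change in bond order that O2-C4 has made at the boat transition state, 62%, is larger than that at the chair transition state, 53%. Within each structure the two bonds can be set against each other: O2-C4 is further along than C5-C8 at the chair transition state, and at the boat transition state, O2-C4 is further along than C5-C8.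

On the ether oxygen the calculation finds -0.42 e on O2 at the chair transition state and -0.44 e on O2 at the boat transition state. On the carbon that bears the dioxolane ring, the charge on C5 at the chair transition state, -0.18 e, is more positive than that at the boat transition state, -0.22 e. And the charge at the transition state: does it go along with the barrier?

In this pair the lower barrier in electronic energy above the reactant at its lowest located minimum at ωB97M-V/def2-TZVP//B3LYP-D3(BJ)/def2-SVP in the gas phase goes with the less negative charge on C5 at the transition state.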